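To get from left to right in `CO[C:8]([CH:6]=[CH2:5])=[CH2:1].O=[N+]([O-])[C:2]1=[CH:4]CCC1>>CO[C:8]1=[CH:6][CH2:5][C@H:4]2CCC[C@@:2]2([N+](=O)[O-])[CH2:1]1`, two bonds have to be made, C5-C4 and C1-C2. The rest is a reshuffling of what is already there: C6-C8 rises to a double bond, C5-C6 drops to a single bond, C8-C1 drops to a single bond and C4-C2 drops to a single bond. The methoxy group stands on C8 and the nitro group on C2, and both stay where they are. C2 and C4 belong to a five-membered ring, and that ring stays too. The step drawn here, read from left to right, is a Diels-Alder reaction. The group on the reacting carbon of the ring sits under the diene's two inner atoms, and the ring that holds the reacting double bond points away from them.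

Now the calculation behind the step. The saddle point and the minima on both sides were optimised at B3LYP-D3(BJ)/def2-SVP, and at the saddle point the reacting atoms form a ring of six atoms. Every other level here is a single point on those same structures. As a synthetic chemist I want to know two things. How high is the climb from the two separate molecules, and how far does that figure differ from level to level? Unless something else is named, barriers are counted from the separated molecules and given in electronic energy, in the gas phase, at B3LYP-D3(BJ)/def2-SVP.

Start with the shifts, taking the two levels that share a functional. Going from B3LYP-D3(BJ)/def2-SVP to M06-2X/6-311+G(d,p)//B3LYP-D3(BJ)/def2-SVP, in electronic energy in the gas phase, raises the barrier, counted from the separated molecules, by 4.5 kcal/mol. With that same functional on another basis set, going from B3LYP-D3(BJ)/def2-SVP to M06-2X/6-31G(d)//B3LYP-D3(BJ)/def2-SVP, in electronic energy in the gas phase, raises the barrier, counted from the separated molecules, by 2.4 kcal/mol. Now a different functional on the basis set of the geometry's own level: going from B3LYP-D3(BJ)/def2-SVP to PBE0-D3(BJ)/def2-SVP//B3LYP-D3(BJ)/def2-SVP, in electronic energy in the gas phase, lowers the barrier, counted from the separated molecules, by 1.3 kcal/mol. The next level changes functional and basis set at once, and here going from B3LYP-D3(BJ)/def2-SVP to ωB97M-V/def2-TZVP//B3LYP-D3(BJ)/def2-SVP, in electronic energy in the gas phase, raises the barrier, counted from the separated molecules, by 8.4 kcal/mol. The last one keeps the basis set of the geometry's own level: going from B3LYP-D3(BJ)/def2-SVP to ωB97X-D/def2-SVP//B3LYP-D3(BJ)/def2-SVP, in electronic energy in the gas phase, raises the barrier, counted from the separated molecules, by 4.5 kcal/mol.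

What does that leave as the barrier itself, level by level? A barrier for this saddle point is a barrier at some named level, and I write the name down with it. On the geometries optimised at B3LYP-D3(BJ)/def2-SVP, the saddle point's and those of the minima on both sides, the barrier in electronic energy above the separated molecules in the gas phase comes to 8.7 kcal/mol at B3LYP-D3(BJ)/def2-SVP, 13.2 kcal/mol at M06-2X/6-311+G(d,p), 11.1 kcal/mol at M06-2X/6-31G(d), 7.4 kcal/mol at PBE0-D3(BJ)/def2-SVP, 17.1 kcal/mol at ωB97M-V/def2-TZVP and 13.2 kcal/mol at ωB97X-D/def2-SVP.

Now the other end of the path, the product against the starting molecules, with the levels in the same order. For the step as drawn, the calculation finds a reaction energy that comes to -47.4 kcal/mol between the separate, relaxed molecules of the two sides, in electronic energy at B3LYP-D3(BJ)/def2-SVP in the gas phase. Next comes a reaction energy that comes to -48.8 kcal/mol between the separate, relaxed molecules of the two sides, in electronic energy at M06-2X/6-311+G(d,p)//B3LYP-D3(BJ)/def2-SVP in the gas phase. Its partner on the other basis set shows a reaction energy that comes to -52.5 kcal/mol between the separate, relaxed molecules of the two sides, in electronic energy at M06-2X/6-31G(d)//B3LYP-D3(BJ)/def2-SVP in the gas phase. Then there is a reaction energy that comes to -57.1 kcal/mol between the separate, relaxed molecules of the two sides, in electronic energy at PBE0-D3(BJ)/def2-SVP//B3LYP-D3(BJ)/def2-SVP in the gas phase. Another functional brings a reaction energy that comes to -48.3 kcal/mol between the separate, relaxed molecules of the two sides, in electronic energy at ωB97M-V/def2-TZVP//B3LYP-D3(BJ)/def2-SVP in the gas phase. The closing entry is a reaction energy that comes to -55.1 kcal/mol between the separate, relaxed molecules of the two sides, in electronic energy at ωB97X-D/def2-SVP//B3LYP-D3(BJ)/def2-SVP in the gas phase.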